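`N#C[CH:2]=[CH2:4].O=[N+]([O-])c1ccc([C:1](=[O:9])[O:5][OH:6])cc1>>N#C[C@H:2]1[CH2:4][O:6]1.O=[N+]([O-])c1ccc([C:1]([OH:9])=[O:5])cc1`

`O=C(C(F)(F)F)[CH:2]=[CH2:4].O=[N+]([O-])c1ccc([C:1](=[O:9])[O:5][OH:6])cc1>>O=C(C(F)(F)F)[C@H:2]1[CH2:4][O:6]1.O=[N+]([O-])c1ccc([C:1]([OH:9])=[O:5])cc1`

One class holds both reactions shown: taken from left to right as drawn, either one is an epoxidation of an alkene by a peracid (the Prilezhaev reaction).

Both members have the same peracid on the left-hand side: a benzene ring with a nitro group para to the peroxy acid function, in which the carbonyl carbon C1 bears O9 and O5, O5 is joined to O6, and O6 carries H6. Beside the peracid stands an alkene, with a double bond C4-C2 between a methylene end, C4, and C2, which carries one hydrogen and a substituent. The right-hand side of each member holds an epoxide, a three-membered ring, and a carboxylic acid. Three bonds are present there that the left-hand side lacks, in both members alike: C4-O6 and C2-O6, which close the ring around O6, and H6-O9, which makes O9 the hydroxyl oxygen of the acid. Two bonds of the peracid are gone, O6-H6 and O6-O5. As drawn, C4-C2 drops to a single bond, O5-C1 rises to a double bond and C1-O9 drops to a single bond. The one changed group is the substituent on C2: a cyano group in the cyano member, a trifluoroacetyl group, bound through its carbonyl carbon, in the trifluoroacetyl member. On the left-hand side it sits on the alkene carbon C2, on the right-hand side on the ring carbon C2, and so on both sides directly on an atom whose bonds change.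

A reaction energy is, for both members, the difference between the separate, relaxed molecules of the two sides, left-hand side subtracted from right-hand side; structures are not part of the comparison: reactants and products are the gas-phase ones in both media; the four reaction energies are electronic energies, computed at B3LYP-D3(BJ)/def2-SVP; a difference of 1.0 kcal/mol or less is too close to call; above that, the lower reaction energy is the more negative or less positive one.

The reaction energies in the gas phase are -43.6 kcal/mol (the cyano member) and -44.2 kcal/mol (the trifluoroacetyl member): a difference of 0.6 kcal/mol, too close to call.

The cyano member has a reaction energy of -45.9 kcal/mol in a conductor-like polarizable continuum model of acetonitrile, the trifluoroacetyl member one of -47.0 kcal/mol; the two differ by 1.1 kcal/mol, with the trifluoroacetyl member the lower.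

Run the trifluoroacetyl member's reaction forwards and the cyano member's backwards, on paper: the energy of that exchange is the trifluoroacetyl member's reaction energy less the cyano member's.

Putting the conductor-like model of acetonitrile in place of the gas phase shifts the cyano member's reaction energy by -2.3 kcal/mol and the trifluoroacetyl member's by -2.8 kcal/mol; the difference was -0.6 kcal/mol and becomes -1.1 kcal/mol: a change of 0.5 kcal/mol.

For this class the count runs over 570 pairs, which draw on 412 reactions: this change of medium shifts a reaction energy by 2.7 kcal/mol and the difference within a pair by 0.3 kcal/mol, median sizes; in eight pairs out of ten the difference changes by at most 0.8 kcal/mol; 314 pairs can be ranked in the gas phase, and in the conductor-like model of acetonitrile the ranking is unchanged in 288, reversed in none and lost, as too close, in 26; the pairs counted for the class include this pair.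

If a further pair from the class is to be judged, the difference in the gas phase is kept as the estimate in the conductor-like model of acetonitrile, with 0.8 kcal/mol either way covering eight cases out of ten; of the 314 ranked pairs the ranking survives in 288; single reaction energies are shifted at least twice as much, 2.7 kcal/mol against 0.3 kcal/mol in the median; the 0.8 kcal/mol reflects how the differences scatter, not how accurate the continuum model is.

For this pair the rule is off by 0.5 kcal/mol, a miss within the 0.8 kcal/mol that covers eight pairs in ten; and a ranking is possible in the conductor-like model of acetonitrile (the trifluoroacetyl member lower) but not in the gas phase.

How often such an estimate holds was counted on some computed cases of the class; for further cases it may hold less often.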